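In `C[Si](C)(C)C[C:5](=[CH2:8])[CH2:6][O:2][C:3](C)=[S:4]>>C[Si](C)(C)C[C:5]([CH2:8][S:4][C:3](C)=[O:2])=[CH2:6]`, S4-C8 has to be made and O2-C6 has to be broken: what are the two molecules, and what sits at the reacting atoms? The step drawn here, read from left to right, is a [3,3] rearrangement of an O-allylic thiono compound to the S-allylic thiolo compound, drawn as one step. The reactant has a carbon, C3, that bears a methyl group, a double bond to S4 and a single bond to O2. O2 is joined to the methylene carbon C6, and C6 to C5. C5 holds a double bond to the methylene end C8 and bears a trimethylsilylmethyl group, a methylene linked to a silicon atom with three methyl groups. The three-carbon chain C6, C5, C8 therefore has the silicon-bearing group on its middle carbon. In the product, S4 links C3 to C8, and C8 is joined to C5. At the thiocarbonyl end, C3-O2 rises to a double bond and S4-C3 drops to a single bond, which leaves a carbonyl group at C3. In the chain, C6-C5 rises to a double bond and C5-C8 drops to a single bond, and C6 is the methylene end of the product's alkene. The two levels differ in how the energy is computed, not in the structures: the geometries are those of B3LYP-D3(BJ)/def2-SVP; electronic energies in the gas phase are used throughout; by reaction energy is meant the difference between the reactant and the product, each at its lowest located minimum. This step's reaction energy is -13.8 kcal/mol at B3LYP-D3(BJ)/def2-SVP and -15.3 kcal/mol at B3LYP-D3(BJ)/def2-TZVP, a shift of -1.5 kcal/mol. Within the class, over 367 counted steps, shifts run from -2.7 kcal/mol to -1.8 kcal/mol in eight cases of ten, with a median of -2.3 kcal/mol; this step, one of those counted, lies over that span. As to a further step of the class, the class's rule gives that step's reaction energy at B3LYP-D3(BJ)/def2-TZVP as the one at B3LYP-D3(BJ)/def2-SVP less 2.3 kcal/mol, with a margin of 0.5 kcal/mol (how far that span reaches from its median); that margin is on the change of level alone. Applied to this step, the rule turns -13.8 kcal/mol into -16.1 kcal/mol (less 2.3 kcal/mol), where B3LYP-D3(BJ)/def2-TZVP gives -15.3 kcal/mol, a gap of 0.8 kcal/mol, outside the margin; the rule aside, 1.5 kcal/mol separates the value at B3LYP-D3(BJ)/def2-SVP from the value at B3LYP-D3(BJ)/def2-TZVP.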